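Two partners stand at the reactant end of the path, and the step is drawn as `O=C1CC[N+:3](=[CH2:4])[N-:9]1.C[C:6]#[C:1]c1ccoc1>>C[C:6]1=[C:1](c2ccoc2)[CH2:4][N:3]2CCC(=O)[N:9]21`. As drawn, from left to right, this step is a 1,3-dipolar cycloaddition of an azomethine imine to an alkyne.

One partner, `[CH2:4]=[N+:3]1CCC(=O)[N-:9]1`, is a five-membered ring. Its ring nitrogen N3 carries the formal positive charge and is joined by a double bond to the methylene carbon C4, which stands outside the ring. Next to N3 lies N9, the ring nitrogen with the formal negative charge, and N9 is bonded to the carbonyl carbon. The other partner, `C[C:6]#[C:1]c1ccoc1`, is an alkyne: C6 carries a methyl group, C1 carries a furan ring, and the two are joined by a triple bond.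

The product, `C[C:6]1=[C:1](c2ccoc2)[CH2:4][N:3]2CCC(=O)[N:9]12`, has two fused five-membered rings besides the furan. Two bonds must form to reach it, C4-C1 and N9-C6. C4 and C1 then belong to the new ring, with C6, N9 and N3. C4-N3 drops to a single bond, and C1-C6, drawn triple on the left, is drawn double on the right. The carbonyl group and the furan ring are drawn alike on both sides.

What the structures leave open concerns the energy and the position of the transition state, and both are matters for the calculation. For all that is told below, here the level is B3LYP-D3(BJ)/def2-SVP in the gas phase, energies are told in electronic energy and a barrier is measured from the complex of the two partners, save where something else is named. In the same way, by bond order is meant the Wiberg bond order in the IAO basis, by charge the IAO charge.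

The pairs of atoms to look at along the path are C4 with C1 and N9 with C6. 3% into the stretch of the path in which the bonds change, the electronic energy at B3LYP-D3(BJ)/def2-SVP in the gas phase stands at 11.1 kcal/mol above the complex of the two partners; C4-C1 is 2.67 Å long (bond order 0.06), N9-C6 is 2.63 Å long (0.05).

Where along the stretch does the transition state lie? The transition state lies at 36% of the stretch of the path in which the bonds change.

How long are C4-C1 and N9-C6 at that point? 36% into the stretch of the path in which the bonds change, the electronic energy at B3LYP-D3(BJ)/def2-SVP in the gas phase stands at 17.6 kcal/mol above the complex of the two partners; C4-C1 is 2.17 Å long (bond order 0.34), N9-C6 is 2.32 Å long (0.24).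

How high does that point stand? The climb comes out as a barrier of 17.6 kcal/mol above the complex of the two partners, in electronic energy at B3LYP-D3(BJ)/def2-SVP in the gas phase. Beside it stands a barrier of 20.2 kcal/mol above the complex of the two partners, in electronic energy at ωB97M-V/def2-TZVP//B3LYP-D3(BJ)/def2-SVP in the gas phase.

How far have the two forming bonds come there? Early or late is judged here by the bond orders: on average the two forming bonds have come 28% of their way at the transition state (early under 40%, late over 60%), which makes it early; the place on the way, in per cent of the stretch, is a second measure. The path has a single stage.

What lengths do C4-C1 and N9-C6 reach in the closing part of the stretch? 99% into the stretch of the path in which the bonds change, the electronic energy at B3LYP-D3(BJ)/def2-SVP in the gas phase stands at 29.7 kcal/mol below the complex of the two partners; C4-C1 is 1.54 Å long (bond order 0.98), N9-C6 is 1.49 Å long (1.00). The point at 99% of that stretch is not the path's end: its energy stands 19.9 kcal/mol above the minimum at the product end of the path. The step has a -49.6 kcal/mol reaction energy between the minima at the two ends of the path, in electronic energy at B3LYP-D3(BJ)/def2-SVP in the gas phase.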